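`C[C-:8]([N+:9](c1ccoc1)=[CH2:6])[CH:2]=[C:1](C)[CH3:7]>>C/[C:8]([N:9](c1ccoc1)[CH3:6])=[CH:2]/[C:1](C)=[CH2:7]`

`C[C-:8]([N+:9](c1cccnc1)=[CH2:6])[CH:2]=[C:1](C)[CH3:7]>>C/[C:8]([N:9](c1cccnc1)[CH3:6])=[CH:2]/[C:1](C)=[CH2:7]`

Taken from left to right as drawn, each of the two reactions is a [1,6] shift of hydrogen from a methyl group, cis to the dipole on the far carbon of the vinyl group, to the methylene end of a vinyl azomethine ylide, giving an N-methyl-1-aminodiene.

Same in both reactions: the chain C6, N9, C8, C2, C1, C7 and the hydrogen H7, with every label in the same place. On the left-hand side of each stands the ylide. C6 is a methylene carbon double-bonded to the positively charged N9, C8 bears the negative charge and a methyl group, and C1 carries a methyl group plus C7, a second methyl group, which holds H7. On the right-hand side stands the neutral aminodiene, with both formal charges gone and C6 now a methyl group on N9.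

The new bond is H7-C6, and H7-C7 is gone. N9-C6 and C1-C2 each drop to a single bond, while C2-C8 and C7-C1 each rise to a double bond.

The one changed group is the ring on N9. In the 3-furyl member it has five atoms, one of them oxygen; in the 3-pyridyl member it has six, one of them nitrogen. On both sides of each reaction it sits directly on N9, an atom with a changing bond. C6 and C8 are next to N9, and C7 is further off, four bonds from N9.

Two reaction energies within 1.0 kcal/mol of each other are too close to call; otherwise the more negative one is named as the lower; neither the kind of energy nor the level changes: each number is an electronic reaction energy at B3LYP-D3(BJ)/def2-SVP; one definition serves both members: right-hand side less left-hand side, taken between the reactant and the product, each at its lowest located minimum; the four numbers rest on the structures optimised in the gas phase. The 3-furyl member's reaction energy in the gas phase amounts to -25.5 kcal/mol, the 3-pyridyl member's to -27.1 kcal/mol, so that the 3-pyridyl member lies 1.6 kcal/mol lower. The 3-furyl member has a reaction energy of -26.1 kcal/mol in a conductor-like polarizable continuum model of acetonitrile, the 3-pyridyl member one of -28.4 kcal/mol: a difference of 2.3 kcal/mol, and the 3-pyridyl member lies lower. On paper, the 3-pyridyl member's reaction forwards and the 3-furyl member's backwards add up to an exchange, whose energy is the 3-pyridyl member's reaction energy less the 3-furyl member's. The 3-furyl member's reaction energy shifts by -0.6 kcal/mol between the gas phase and the conductor-like model of acetonitrile; the 3-pyridyl member's shifts by -1.3 kcal/mol; the difference was -1.6 kcal/mol and becomes -2.3 kcal/mol: a change of 0.7 kcal/mol. Within the class (58 counted pairs from 63 reactions), 1.3 kcal/mol is the median size of a difference's change, 0.8 kcal/mol that of a reaction energy's shift; in eight pairs out of ten the change is 2.0 kcal/mol or less; for the 51 pairs that can be ranked in the gas phase, the ranking in the conductor-like model of acetonitrile is the same in 51, reversed in none and too close to call in none; this pair was itself counted for the class. In the case of one more pair from this class, take the difference in the conductor-like model of acetonitrile to be its value in the gas phase: within 2.0 kcal/mol of that value eight times out of ten; the ranking is kept in 51 of 51 ranked pairs; for a single reaction energy the median shift, 0.8 kcal/mol, is not above the 1.3 kcal/mol by which a difference changes; the accuracy of the continuum model is not what these counts test. The rule, applied to this pair, misses by 0.7 kcal/mol, within the 2.0 kcal/mol allowed; the 3-pyridyl member stays the lower member, in the gas phase and in the conductor-like model of acetonitrile.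

How often such an estimate holds was counted on some computed cases of the class; for further cases it may hold less often.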